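The forecaster had before it only the two drawn molecules, the list of bonds that change, and the method and medium of the calculation to come; it had no geometry, no energy and no orbital of either molecule. The drawn structures already say a good deal. Partner A is `[CH2:1]=[N+:9](C)[N-:6]C(=O)OC`, which bears C1, N6 and N9, and partner B is `[CH:2]#[C:5]Cl`, which bears C2 and C5. In partner A the methylene carbon C1 is doubly bonded to the cationic, methyl-bearing N9, and N9 is joined to the anionic N6, which carries the methyl ester group. In partner B the triple bond runs between C2, which bears the hydrogen, and C5, which bears the chlorine. The whole change reads `COC(=O)[N-:6][N+:9](C)=[CH2:1].Cl[C:5]#[CH:2]>>COC(=O)[N:6]1[N:9](C)[CH2:1][CH:2]=[C:5]1Cl`. C1-C2 forms and N6-C5 forms, so a five-membered ring closes. In the drawing, C1-N9 drops to a single bond and the triple bond of the alkyne is left as a double bond inside the ring.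

From this the forecaster reasoned toward four quantities. It reasoned that the ester group would draw density away from N6, and mistakenly concluded that the nucleophilic character of partner A should gather at C1; in an azomethine imine such as this, the nucleophilic end is the terminal nitrogen, N6. The forecaster thought that the chlorine would polarise the triple bond, and that C2 should then be the carbon open to a nucleophile while C5 would pair with the nitrogen end. From this pairing the forecaster expected the carbon-carbon contact at the saddle point to be the shorter of the two and the nitrogen-carbon contact the longer. For the barrier, the forecaster argued that the ester group should temper partner A, that the chloroalkyne would bring little help of its own, and that the alkyne would have to pay for bending toward the ring. As to the position of the saddle point, the forecaster judged that the release of energy on making two sigma bonds should push it toward the reactant side, but it thought that the bending of the alkyne would weigh against this, and its guess was a central transition state.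

The calculated geometry comes next. The optimised saddle point has a single imaginary frequency of 347i cm-1, and the path runs in one stage. On the carbon-carbon side, the structure shows a C1-C2 distance of 2.29 Å at the transition state, against a C1-C2 distance of 1.51 Å at the product end of the path. The blind forecast of 2.20 Å for C1-C2 at the transition state is 0.09 Å shorter than the calculated value and counts as a hit. On the nitrogen side the same structure has an N6-C5 distance of 2.38 Å, to be set beside an N6-C5 distance of 1.41 Å at the product end of the path. For this second contact, the blind forecast of 2.40 Å for N6-C5 at the transition state is 0.02 Å longer than the calculated value and counts as a hit.

The cost of reaching this geometry is the next question, and a convention is needed for it: energies are given in enthalpy at M06-2X/def2-TZVP//B3LYP-D3(BJ)/def2-SVP in the gas phase, unless something else is named, and a barrier is counted from the complex of the two partners. The bending of the alkyne can be looked at through the distortion of each partner, and here the electronic distortion energy of partner A at B3LYP-D3(BJ)/def2-SVP in the gas phase, 6.3 kcal/mol, is smaller than that of partner B, 9.4 kcal/mol. With the interaction included, the 6.3 kcal/mol of electronic energy to distort partner A, the 9.4 kcal/mol of electronic energy to distort partner B and the electronic interaction energy of -12.6 kcal/mol between them add up to the barrier of 3.1 kcal/mol in electronic energy above the separated molecules at B3LYP-D3(BJ)/def2-SVP in the gas phase. The quantity that was asked for is a different one, and for it the calculation gives a barrier of 11.8 kcal/mol in enthalpy above the complex of the two partners at M06-2X/def2-TZVP//B3LYP-D3(BJ)/def2-SVP in the gas phase. With regard to this height, the blind forecast of 17.0 kcal/mol for the barrier in enthalpy above the complex of the two partners at M06-2X/def2-TZVP//B3LYP-D3(BJ)/def2-SVP in the gas phase lies 5.2 kcal/mol over the calculated value. Beyond the saddle point lies a -58.8 kcal/mol reaction energy in enthalpy between the minima at the two ends of the path at M06-2X/def2-TZVP//B3LYP-D3(BJ)/def2-SVP in the gas phase.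

What remains is how far the bonding has come at the saddle point. For this, the charges are IAO charges and the bond orders are of Wiberg's kind, in the IAO basis, at B3LYP-D3(BJ)/def2-SVP. Among the bonds that are already present in the partners, the analysis finds a C1-N9 bond order of 1.46 at the transition state and a C2-C5 bond order of 2.53. For the new bonds, the two forming bonds have made 23% of their change in bond order on average. On the position along the path, the blind forecast that the transition state would be central does not hold: the saddle point is early.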